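The question is which bonds change in the step `[F:1][C:2][F:6].CC(C)(c1ccc(C#N)cc1)[C:5]#[CH:7]>>CC(C)(c1ccc(C#N)cc1)[C:5]1=[CH:7][C@@:2]1([F:1])[F:6]` and how high its barrier is. Two bonds have to be made, C2-C7 and C2-C5, and as drawn none has to be broken. As drawn, from left to right, this step is an addition of a singlet carbene to an alkyne (a cyclopropene forms). The carbene is `[F:1][C:2][F:6]`: its one carbon, C2, carries the two fluorine atoms F1 and F6 and nothing else. The alkyne is `[CH:7]#[C:5]C(C)(C)c1ccc(C#N)cc1`, and its triple bond runs between C5 and C7. C7 is the terminal carbon and carries one hydrogen. C5 carries the side chain, whose first carbon bears two methyl groups and a benzene ring. On that ring the cyano group stands para to the side-chain carbon. C2 is the end of both new bonds, and C5 and C7, the two ends of the triple bond, each take one of them. C2-C7 forms at the terminal carbon, C2-C5 forms at the substituted carbon, and C7-C5 drops to a double bond. The product `CC(C)([C:5]1=[CH:7][C:2]1([F:1])[F:6])c1ccc(C#N)cc1` has a new three-membered ring of C2, C5 and C7. C2 now bears F1, F6 and the two ring carbons, C7 bears C2 and its hydrogen, and C5 bears C2 and the side chain.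

The two barriers are taken from the separated molecules; one level serves throughout, B3LYP-D3(BJ)/def2-SVP in the gas phase, for geometries and harmonic frequencies too; in this class two molecules meet at the saddle point. No vibration is ever at rest; what all of them keep at absolute zero is the zero-point energy, and its change enters the barrier. With zero-point energy the barrier of this step reads 4.4 kcal/mol, in electronic energy 3.7 kcal/mol: they differ by the correction, +0.7 kcal/mol. 94 of this class's steps give a median correction of +0.8 kcal/mol; their middle four fifths span +0.6 kcal/mol to +0.9 kcal/mol; the step told here lies inside that range. The rule to carry over: electronic barrier plus 0.8 kcal/mol gives the barrier with zero-point energy, within 0.2 kcal/mol for at least four in five counted steps. This step's own sum, 4.5 kcal/mol, misses the computed 4.4 kcal/mol by 0.1 kcal/mol: inside the margin. This step's electronic barrier is better taken from ωB97M-V/def2-TZVP, which on the same geometries gives 11.0 kcal/mol.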